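How do ketene and this silyl alkyne get to a four-membered ring, and what happens to the bonds on the way?

Let us take it slowly and start at the reactant end of the path, with each molecule as drawn. On one side stands ketene, `O=[C:9]=[CH2:6]`. Read it from the left: an oxygen atom, then C9, then the methylene carbon C6, with a double bond on each side of C9. On the other side stands the alkyne, `C[Si](C)(C)[C:7]#[CH:4]`. Its triple bond joins C7, which carries the trimethylsilyl group, to C4, which carries a hydrogen atom.

Now write the whole change in one line: `O=[C:9]=[CH2:6].C[Si](C)(C)[C:7]#[CH:4]>>C[Si](C)(C)[C:7]1=[CH:4][C:9](=O)[CH2:6]1`.

As drawn, from left to right, this step is a [2+2] cycloaddition of a ketene with an alkyne to a cyclobutenone.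

Read the labels across the arrow and you can see what the drawing demands. Two bonds form, C6-C7 and C9-C4. C6-C9 drops to a single bond. C4-C7, a triple bond on the left, is drawn as a double bond on the right. The oxygen atom stays on C9, and the trimethylsilyl group stays on C7. The drawn cyclobutenone has a ring of four carbon atoms.

The drawing leaves the path itself open, and for that we need numbers and a convention for them. What follows is electronic energy at B3LYP-D3(BJ)/def2-SVP in the gas phase wherever nothing else is named, with each barrier counted from the complex of the two partners. By bond order is meant the Wiberg bond order in the IAO basis, by charge the IAO charge.

Start with the atoms of the two new bonds, C6 with C7 and C9 with C4. 2% into the stretch of the path in which the bonds change, the electronic energy at B3LYP-D3(BJ)/def2-SVP in the gas phase stands at 12.0 kcal/mol above the complex of the two partners; C6-C7 is 2.84 Å long (bond order 0.02), C9-C4 is 2.31 Å long (0.10).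

Next comes the saddle point. Where does the transition state lie? The transition state comes at 40% of the stretch of the path in which the bonds change. How far have the bond changes come at that spot? Judged by how far the bond changes have come at the transition state, 46% on average (under 40% early, over 60% late), the transition state is central; the per cent of the stretch says where it lies on the way, which is another measure. And how high is that saddle point? The calculation gives a barrier in electronic energy above the complex of the two partners at B3LYP-D3(BJ)/def2-SVP in the gas phase that comes to 25.5 kcal/mol. Beside it stands a barrier in electronic energy above the complex of the two partners at ωB97M-V/def2-TZVP//B3LYP-D3(BJ)/def2-SVP in the gas phase that comes to 31.6 kcal/mol.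

Now to the two new bonds themselves. Do C6-C7 and C9-C4 change together or one after the other? Along the path C9-C4 changes before C6-C7. Along the path the bonds change in one stage. Where on the path does each of them reach half of its change? C9-C4 reaches half of its change at 32% of the stretch of the path in which the bonds change, and C6-C7 reaches half of its change at 57% of that stretch. Which of the two has come further at the transition state? C9-C4 is further along than C6-C7 at the transition state.

Look once more at C6-C7 and C9-C4, now on the other side of the saddle point. 97% into the stretch of the path in which the bonds change, the electronic energy at B3LYP-D3(BJ)/def2-SVP in the gas phase stands at 7.5 kcal/mol below the complex of the two partners; C6-C7 is 1.73 Å long (bond order 0.90), C9-C4 is 1.50 Å long (1.00). At 97% of that stretch the path is not yet at its end: the energy there lies 21.9 kcal/mol above the minimum at the product end of the path. The step comes with a reaction energy in electronic energy between the minima at the two ends of the path at B3LYP-D3(BJ)/def2-SVP in the gas phase that comes to -29.4 kcal/mol.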